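In the reactant `C[S@:1]([CH2:3][C:6](Oc1ccccc1)=[CH2:9])=[O:4]`, the sulfur S1 carries a methyl group, the doubly bonded oxygen O4 and the methylene carbon C3; C3 is joined to C6, which bears a phenoxy group and a double bond to the terminal methylene carbon C9. The product is `C[S:1][O:4][CH2:9][C:6](Oc1ccccc1)=[CH2:3]`. The step drawn here, read from left to right, is a [2,3]-sigmatropic rearrangement of an allylic sulfoxide or selenoxide (the Mislow-Evans type).

The reactant is a sulfoxide with its sulfur drawn as a stereocentre, and the phenoxy oxygen on the alkene carbon C6 makes its alkene an enol ether. The product is an allylic sulfenate ester, in which S1 has two neighbours, the methyl carbon and O4, and is drawn as no stereocentre. The new bond on the product side is C9-O4, and the bond that is gone is C3-S1. O4 is now bonded to both S1 and C9, and S1-O4 drops to a single bond. Along the carbon chain, C6-C3 rises to a double bond and C9-C6 drops to a single bond, which leaves C3 as the terminal methylene carbon of the product. At the transition state, S1, C3, C6, C9 and O4 form a ring of five atoms.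

The energies are electronic, in the gas phase; by reaction energy is meant the difference between the reactant and the product, each at its lowest located minimum; the two levels differ in how the energy is computed, not in the structures: the geometries are those of B3LYP-D3(BJ)/def2-SVP. For this step the calculation gives a reaction energy of -7.4 kcal/mol at B3LYP-D3(BJ)/def2-SVP and of 2.3 kcal/mol at ωB97M-V/def2-TZVP: the reaction energy shifts by +9.7 kcal/mol; the reaction energy's sign turns between the two levels. Within the class, over 191 counted steps, the median shift is +8.4 kcal/mol and eight of ten fall between +2.1 kcal/mol and +10.9 kcal/mol; this step is among those counted and lies inside that span. For a further step in this class, the class's rule gives that step's reaction energy at ωB97M-V/def2-TZVP as the one at B3LYP-D3(BJ)/def2-SVP plus 8.4 kcal/mol, give or take 6.3 kcal/mol (how far that span reaches from its median); such a margin covers the move from one level to the other and says nothing of the error left at the second; a margin of more than half the median (6.3 kcal/mol on 8.4 kcal/mol) leaves the sign of the shift settled in eight cases of ten and its size open between +2.1 kcal/mol and +10.9 kcal/mol: what carries over is which way, not how far. On this step: -7.4 kcal/mol plus 8.4 kcal/mol gives 1.0 kcal/mol, against 2.3 kcal/mol at ωB97M-V/def2-TZVP; the difference, 1.3 kcal/mol, is inside the margin; if the 8.4 kcal/mol is left out, the gap comes to 9.7 kcal/mol.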